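In `C/[CH:6]=[CH:5]/[CH:8]=[CH2:2].N#C[C:4](C#N)=[CH2:1]>>C[C@H:6]1[CH:5]=[CH:8][CH2:2][CH2:1][C:4]1(C#N)C#N` two bonds have to be made, C2-C1 and C6-C4, and the six-membered ring of the product closes with them. Nothing is broken outright: C1-C4, C2-C8 and C5-C6 drop to single bonds, and C8-C5 rises to a double bond. C1 is the methylene end of the partner, C4 holds its two cyano groups, and C2 is the open end of the diene.

That is the methyl member, built on the diene `[CH2:2]=[CH:8]/[CH:5]=[CH:6]/C`. The chloro member has the diene `[CH2:2]=[CH:8]/[CH:5]=[CH:6]/Cl` and the same partner, `[CH2:1]=[C:4](C#N)C#N`. The one change is the group on C6, and C6 is itself a reacting atom: it is one end of the new bond C6-C4. C2 lies three bonds along the chain from C6.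

As someone choosing a diene from the shelf, I have three questions. What does the swap from methyl to chloro do to the barrier? How long is C6-C4, the bond at the changed atom, at the transition state? Does the swap reach as far as C2-C1?

Energies are given in electronic energy at ωB97M-V/def2-TZVP//B3LYP-D3(BJ)/def2-SVP in the gas phase and a barrier is counted from the separated molecules, unless something else is named. Taking the barrier to start with, from the methyl member to the chloro member the barrier in electronic energy above the separated molecules at ωB97M-V/def2-TZVP//B3LYP-D3(BJ)/def2-SVP in the gas phase goes up by 3.2 kcal/mol, from 10.3 kcal/mol to 13.5 kcal/mol.

Now the transition states, beginning at the changed atom. The optimised structures have C6-C4 measuring 2.72 Å at the transition state of the methyl member and C6-C4 measuring 2.75 Å at the transition state of the chloro member.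

The other new bond joins C2 to C1, at the opposite end of the diene. By bond order is meant the Wiberg bond order in the IAO basis, at B3LYP-D3(BJ)/def2-SVP. Set side by side, the two members are about the same in the C2-C1 distance, the share of its change in bond order that C2-C1 has made and the share of its change in bond order that C6-C4 has made, all at the transition state.

How do the two new bonds stand against each other within one structure? C6-C4 at the transition state of the methyl member, 2.72 Å, is longer than C2-C1, 2.03 Å, and at the transition state of the methyl member, C6-C4 is less advanced than C2-C1. C6-C4 at the transition state of the chloro member, 2.75 Å, is longer than C2-C1, 2.01 Å, and C2-C1 is further along than C6-C4 at the transition state of the chloro member. As for the place on the path, the transition state is early in both members.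

Where does each reaction end up, once the ring is closed? The calculation has it that the reaction energy in electronic energy between the separate, relaxed molecules of the two sides at ωB97M-V/def2-TZVP//B3LYP-D3(BJ)/def2-SVP in the gas phase for the methyl member, -47.4 kcal/mol, is lower than that for the chloro member, -44.6 kcal/mol. A final look at the barrier: the barrier in electronic energy above the separated molecules at B3LYP-D3(BJ)/def2-SVP in the gas phase for the chloro member, 5.8 kcal/mol, is higher than that for the methyl member, 3.4 kcal/mol.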